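`Br[C:7]([CH:9]=[CH2:1])=[CH2:2].CC(C)(C)[C:5](c1ccccc1)=[S:6]`

The ring in which the bonds change has six atoms, C1, C9, C7 and C2 of the diene and C5 and S6 of the thiocarbonyl partner, in the reaction `Br[C:7]([CH:9]=[CH2:1])=[CH2:2].CC(C)(C)[C:5](c1ccccc1)=[S:6]>>CC(C)(C)[C@:5]1(c2ccccc2)[CH2:2][C:7](Br)=[CH:9][CH2:1][S:6]1`. As drawn, from left to right, this step is a hetero-Diels-Alder reaction of a diene with a thiocarbonyl compound. C2-C5 and C1-S6 are the two new bonds. C5-S6 drops to a single bond, C2-C7 and C9-C1 drop to single bonds, and C7-C9 rises to a double bond. The transition state is endo, with phenyl as the reference group.

How high is the barrier of this step? And what becomes of that figure when the kind of energy changes, or when the count starts somewhere else?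

Here, unless something else is named, an energy here is an electronic energy at ωB97M-V/def2-TZVP on geometries from B3LYP-D3(BJ)/def2-SVP in the gas phase and a barrier is counted from the separated molecules. On that count the saddle point carries a 15.8 kcal/mol barrier at ωB97M-V/def2-TZVP//B3LYP-D3(BJ)/def2-SVP in the gas phase, in electronic energy, above the separated molecules. Next comes a 17.1 kcal/mol barrier at ωB97M-V/def2-TZVP//B3LYP-D3(BJ)/def2-SVP in the gas phase, in electronic energy with zero-point energy, above the separated molecules. The step to enthalpy brings a 16.5 kcal/mol barrier at ωB97M-V/def2-TZVP//B3LYP-D3(BJ)/def2-SVP in the gas phase, in enthalpy, above the separated molecules. With free energy the calculation arrives at a 30.8 kcal/mol barrier at ωB97M-V/def2-TZVP//B3LYP-D3(BJ)/def2-SVP in the gas phase, in free energy (harmonic, 1 atm), above the separated molecules.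

The treatment of low modes after Grimme places the entropy of each vibration between that of a harmonic oscillator and that of a free rotor, closer to the rotor the softer the vibration, while zero-point energy and enthalpy stay harmonic. That treatment yields a 31.8 kcal/mol barrier at ωB97M-V/def2-TZVP//B3LYP-D3(BJ)/def2-SVP in the gas phase, in free energy (low modes after Grimme, 1 atm), above the separated molecules. The standard state is the remaining setting. The harmonic route then comes to a 28.9 kcal/mol barrier at ωB97M-V/def2-TZVP//B3LYP-D3(BJ)/def2-SVP in the gas phase, in free energy (harmonic, 1 M), above the separated molecules. The route through the low modes ends at a 29.9 kcal/mol barrier at ωB97M-V/def2-TZVP//B3LYP-D3(BJ)/def2-SVP in the gas phase, in free energy (low modes after Grimme, 1 M), above the separated molecules.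

From where is the climb counted? The two partners also form a complex, and this gives a second zero. Counted from the complex of the two partners the barrier in electronic energy at B3LYP-D3(BJ)/def2-SVP in the gas phase is 6.0 kcal/mol higher than counted from the separated molecules. One caution: in a basis of this size each partner borrows the other's basis functions once the two are close, which lowers the complex and the transition state by a few kcal/mol against the separated molecules (basis-set superposition). The complex is the minimum at the reactant end of the path. The step now shows a 19.9 kcal/mol barrier at ωB97M-V/def2-TZVP//B3LYP-D3(BJ)/def2-SVP in the gas phase, in electronic energy, above the complex of the two partners. The same zero carries a 22.1 kcal/mol barrier at ωB97M-V/def2-TZVP//B3LYP-D3(BJ)/def2-SVP in the gas phase, in free energy (low modes after Grimme, 1 M), above the complex of the two partners.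

The step has a -32.4 kcal/mol reaction energy at B3LYP-D3(BJ)/def2-SVP in the gas phase, in electronic energy, between the minima at the two ends of the path. The path shows a -37.2 kcal/mol reaction energy at ωB97M-V/def2-TZVP//B3LYP-D3(BJ)/def2-SVP in the gas phase, in electronic energy, between the minima at the two ends of the path.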